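In `COCC[CH2:5][N+:4]#[C-:3]>>COCC[CH2:5][C:3]#[N:4]`, a methylene carbon, C5, carries the isocyano group, and a three-carbon chain leads from C5 to a methoxy group at its other end. As drawn, from left to right, this step is a rearrangement of an isocyanide to a nitrile. The reactant `[C-:3]#[N+:4][CH2:5]CCOC` is an open-chain ether with the isocyano group at one terminus: N4 is bonded to C5 and bears a formal positive charge, while C3 is the terminal atom and bears a formal negative charge. The product `COCC[CH2:5][C:3]#[N:4]` is an open-chain ether with a cyano group at that terminus: C3 is bonded to C5, N4 is the terminal atom, and neither bears a formal charge. On the product side C5-C3 is the new bond, and C5-N4 is lost. C5 has two hydrogens and one further carbon of the chain as its remaining neighbours, and C3 and N4 have no other substituents. Each reaction energy is taken between the reactant and the product, each at its lowest located minimum; one set of geometries, optimised at B3LYP-D3(BJ)/def2-SVP, serves both levels; electronic energies in the gas phase are used throughout. At B3LYP-D3(BJ)/def2-SVP this step's reaction energy is -19.9 kcal/mol; at B3LYP-D3(BJ)/def2-TZVP it is -21.4 kcal/mol: a shift of -1.5 kcal/mol. Within the class, over 192 counted steps, the median shift is -1.6 kcal/mol and eight of ten fall between -1.7 kcal/mol and -1.3 kcal/mol; this step is among those counted and lies inside that span. For a further step of this class, take 1.6 kcal/mol off the value at B3LYP-D3(BJ)/def2-SVP, and the result estimates its reaction energy at B3LYP-D3(BJ)/def2-TZVP, with a margin of 0.3 kcal/mol, as far as that span reaches from the median; what the margin covers is the shift's spread among the counted steps, not the error of either level. Worked on this step, -19.9 kcal/mol less 1.6 kcal/mol makes -21.5 kcal/mol, against -21.4 kcal/mol at B3LYP-D3(BJ)/def2-TZVP, 0.1 kcal/mol away, inside the margin.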